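A: On seeing `C/[C:2](N)=[N:6]/[C:1](C)(O)[NH2:5]` beside `C[C:2](N)(/[N:6]=[C:1](/C)O)[NH2:5]`, the forecaster thought of an amino group shifting from one carbon to its neighbour but one.
B: Read me the bonds off the drawing.
A: C2-N5 forms and C1-N5 breaks. C2-N6 drops to a single bond. C1-N6 rises to a double bond. The reacting atoms C1, N6, C2 and N5 make a ring of four at the saddle point.
B: What did the forecaster make of that ring?
A: The forecaster reasoned that a four-centre shift would force the lone pair of N5 to attack the imine carbon at a poor angle, so it expected a high barrier. The forecaster argued that the hydroxyl group on C1 should feed the emerging double bond. The forecaster held that the amino group already on C2 would make that carbon a reluctant acceptor, which should keep the barrier from falling.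
B: And the look of the transition state?
A: The forecaster judged that the two sides should lie close in energy. From that it expected a central transition state, and it guessed that the forming and the breaking bond to N5 would be equally long and both much stretched.
B: Geometry, then. What does the calculation give for the two bonds to N5?
A: The calculation gives lengths of 1.59 Å for C2-N5 and 1.74 Å for C1-N5 at the transition state.
B: Lengths are one measure. What about bond orders?
A: A word on definitions: the bond orders are of Wiberg's kind, in the IAO basis and the charges are IAO charges, at B3LYP-D3(BJ)/def2-SVP on the data set's geometries. The calculation finds C2-N5 with a bond order of 0.80 at the transition state and C1-N5 with a bond order of 0.62. In the other two ring bonds it finds C2-N6 with a bond order of 1.06 and C1-N6 with a bond order of 1.27.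
B: How far has each bond to N5 come?
A: On that, C2-N5 has made 80% of its change in bond order, and C1-N5 has made 38% of its change in bond order. As an average, the two forming and breaking bonds have made 59% of their change in bond order on average.
B: Which bond is further along?
A: At the transition state, C2-N5 is further along than C1-N5.
B: Now the energies. What is the convention?
A: In this talk, what follows is electronic energy at B3LYP-D3/TZVP in the gas phase wherever nothing else is named, with each barrier counted from the reactant as the data set optimised it on its own. The energies are the RGD1 data set's own, at B3LYP-D3/TZVP; the set assigned the saddle point to this reaction with a trained classifier and reports no path followed from it at a DFT level; bond orders and charges are ours, at B3LYP-D3(BJ)/def2-SVP on the data set's geometries.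
B: How high is the saddle point?
A: The calculation gives a barrier of 61.6 kcal/mol in electronic energy at B3LYP-D3/TZVP in the gas phase (above the reactant as the data set optimised it on its own).
B: And the balance between the two sides?
A: The calculation gives a reaction energy of 9.3 kcal/mol in electronic energy at B3LYP-D3/TZVP in the gas phase (between the molecules of the two sides, each as the data set optimised it on its own). At this level it finds the step more uphill than the forecaster expected in judging the two sides close in energy. For the way back it gives a 52.3 kcal/mol reverse barrier in electronic energy at B3LYP-D3/TZVP in the gas phase (above the product as the data set optimised it on its own).
B: Take the guesses one at a time. The barrier?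
A: On the barrier, the blind forecast of 42.0 kcal/mol for the barrier in electronic energy at B3LYP-D3/TZVP in the gas phase (above the reactant as the data set optimised it on its own) came out 19.6 kcal/mol too low.
B: The position of the saddle point?
A: On the position, the blind forecast that the transition state would be central holds: the saddle point is central.
B: The new bond?
A: On its length, the blind forecast of 1.95 Å for C2-N5 at the transition state came out 0.36 Å too long.
B: And the bond that is lost?
A: On that one, the forecast of 1.95 Å for C1-N5 came out 0.21 Å too long.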